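The drawing `CC[C:1]1(CC)[N:3]=[N:4][CH2:6][S:2]1>>CC[C-:1](CC)[S+:2]=[CH2:6].[N:3]#[N:4]` puts two ethyl groups on C1 and two hydrogens on C6.

The step drawn here, read from left to right, is a loss of dinitrogen from a 2,5-dihydro-1,3,4-thiadiazole to a reactive thiocarbonyl ylide, which goes on to a thiirane in the Barton-Kellogg olefination.

What stands on the left? One molecule: a five-membered ring of C1, N3, N4, C6 and S2, with a double bond between N3 and N4.

What stands on the right? Two molecules. N3 and N4 make up dinitrogen. The other molecule is the open-chain ylide, with a formal positive charge on S2 and a formal negative charge on C1, the carbon with the ethyl groups; C6 carries no formal charge.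

Which bonds are gone? C6-N4 breaks and N3-C1 breaks, and the ring is open.

Which bonds are new? No two atoms bonded on the right are unbonded on the left. C6-S2 rises to a double bond, and N4-N3 rises to a triple bond.

Geometries, harmonic frequencies and energies are all computed at B3LYP-D3(BJ)/def2-SVP in the gas phase; in this class one molecule becomes two; for both reaction energies the reactant side's energy is taken off the product side's: a difference between the separate, relaxed molecules of the two sides.

This step has an electronic reaction energy of 14.7 kcal/mol; with zero-point energy it stands at 9.7 kcal/mol: a correction of -5.0 kcal/mol.

Every vibration keeps some energy even at absolute zero, its zero-point energy; where one molecule splits, some of its vibrations turn into translation and rotation of the two parts, which takes from the product side's zero-point energy.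

Class aside, over 8,144 computed steps in which one molecule becomes two, none larger than 24 non-hydrogen atoms, the middle one of the corrections is -3.8 kcal/mol; four in five stay between -5.0 kcal/mol and -2.4 kcal/mol; without a class to go by, the estimate is the electronic reaction energy less 3.8 kcal/mol, give or take 1.4 kcal/mol.

Counting this class alone, 31 steps give a median correction of -4.5 kcal/mol, four in five between -5.0 kcal/mol and -4.2 kcal/mol; the step told here stands at the lower end of that range.

Knowing the class sharpens the estimate: take 4.5 kcal/mol off the electronic reaction energy of a further step to reach the one with zero-point energy, margin 0.5 kcal/mol (how far that range reaches from its median); the two margins come from how far the corrections scatter; the error of the level itself is in neither.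

On this step the coarser rule gives 10.9 kcal/mol against 9.7 kcal/mol computed: 1.2 kcal/mol apart, inside the coarser rule's margin of 1.4 kcal/mol.

The class's rule, worked likewise: 14.7 kcal/mol less 4.5 kcal/mol gives 10.2 kcal/mol, 0.5 kcal/mol from the computed 9.7 kcal/mol, inside the class's margin of 0.5 kcal/mol; here the class's rule comes nearer. B3LYP-D3(BJ)/def2-SVP puts this step's electronic reaction energy too high: on the same geometries ωB97M-V/def2-TZVP gives +8.7 kcal/mol.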